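The forecaster reasoned from the reaction `C#[C:9][C:4](C)=O.CC[C:3]#[CH:7]>>C#[C:9]/[CH:7]=[C:3](/CC)[C:4](C)=O` that a single bond would add across a triple bond through four centres. Partner A is `C#[C:9][C:4](C)=O`, which bears C4 and C9, and partner B is `[CH:7]#[C:3]CC`, which bears C3 and C7. The drawing shows C4 carrying the carbonyl oxygen and a methyl group and C9 carrying the rest of the alkyne. In partner B, C3 bears the ethyl group and C7 bears the hydrogen. C3-C4 and C7-C9 form and C4-C9 breaks, and C3-C7 is a triple bond in the reactant and a double bond in the product. The reacting atoms make up a ring of four atoms at the transition state.

The forecaster reasoned that the orbital phase relationships in such a transfer would be poor. It argued that a strong bond between two unsaturated carbons would have to be largely broken before the new bonds could compensate. The forecaster judged that the carbonyl on C4 would lend the cleavage some acyl-transfer character. The forecaster guessed a figure for the barrier on the view that a metal-free four-centre process should be expensive. The breaking C4-C9 bond was expected to be stretched beyond a normal single bond. The forming C7-C9 bond was expected to be still long. The forecaster concluded that the breaking and forming bonds would be equally developed, and that the transition state would sit centrally between reactants and product.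

Now to the calculation: what follows is electronic energy at M06-2X/def2-TZVP on geometries from B3LYP-D3(BJ)/def2-SVP in the gas phase wherever nothing else is named, with each barrier counted from the separated molecules. The climb to the transition state comes out as a barrier of 52.5 kcal/mol in electronic energy above the separated molecules at B3LYP-D3(BJ)/def2-SVP in the gas phase. The second value of that climb is a barrier of 59.9 kcal/mol in electronic energy above the separated molecules at M06-2X/def2-TZVP//B3LYP-D3(BJ)/def2-SVP in the gas phase. The blind forecast of 45.0 kcal/mol for the barrier in electronic energy above the separated molecules at M06-2X/def2-TZVP//B3LYP-D3(BJ)/def2-SVP in the gas phase came out 14.9 kcal/mol too low. Deformation of the two molecules enters next, and partner A carries an electronic distortion energy of partner A of 24.6 kcal/mol at B3LYP-D3(BJ)/def2-SVP in the gas phase. Partner B carries an electronic distortion energy of partner B of 17.6 kcal/mol at B3LYP-D3(BJ)/def2-SVP in the gas phase. The calculation also has an electronic interaction energy of 10.4 kcal/mol between the two distorted partners at the transition state at B3LYP-D3(BJ)/def2-SVP in the gas phase.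

The geometry comes next. For the breaking bond the path starts with a C4-C9 distance of 1.46 Å at the reactant end of the path and reaches a C4-C9 distance of 1.60 Å at the transition state. The forecast of 2.05 Å for C4-C9 came out 0.45 Å too long. On the forming side the path ends with a C7-C9 distance of 1.42 Å at the product end of the path, against a C7-C9 distance of 1.93 Å at the transition state. The forecast of 2.10 Å for C7-C9 came out 0.17 Å too long. The third bond has a C3-C4 distance of 1.79 Å, with a C3-C4 distance of 1.50 Å at the product end of the path as its end point.

How far have the bonds come? The bond orders are of Wiberg's kind, in the IAO basis and the charges are IAO charges, at B3LYP-D3(BJ)/def2-SVP. The terminal carbon of partner B starts with a charge of -0.26 e on C7 at the reactant end of the path and reaches a charge of -0.10 e on C7 at the transition state. The carbonyl carbon of partner A starts with a charge of 0.38 e on C4 at the reactant end of the path and reaches a charge of 0.36 e on C4 at the transition state. The two new links show a C3-C4 bond order of 0.55 and a C7-C9 bond order of 0.40. The two old ones show a C4-C9 bond order of 0.79 and a C3-C7 bond order of 2.13. C3-C4 has covered 54% of the way to its product bond order, and C7-C9 has covered 34% of the way to its product bond order. C4-C9 has covered 24% of the way to its product bond order. By this measure the breaking and forming bonds are less evenly developed than forecast, with C3-C4 well ahead of C4-C9. The three forming and breaking bonds have made 38% of their change in bond order on average. The blind forecast that the transition state would be central does not hold: the transition state is early.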